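`CO[C@@:7]1(C(C)C)[CH:6]=[CH:4][C:5]1=O>>CO/[C:7](C(C)C)=[CH:6]\[CH:4]=[C:5]=O`

`CO[C@@:7]1(C2CC2)[CH:6]=[CH:4][C:5]1=O>>CO/[C:7](C1CC1)=[CH:6]\[CH:4]=[C:5]=O`

The two reactions shown share their class: either one, taken from left to right as drawn, is an electrocyclic ring opening of a cyclobutenone to a vinylketene.

The single change between the two structures is the group on C7: an isopropyl group in the isopropyl member, a cyclopropyl group in the cyclopropyl member. On the left-hand side of each reaction stands a cyclobutenone, a four-membered ring of C7, C6, C4 and C5, with the carbonyl oxygen on C5 and a double bond between C4 and C6. On the right-hand side stands an open-chain vinylketene, its atoms joined in the sequence C7, C6, C4, C5, with the oxygen at the end of the chain. The bond changes are the same for both members. C5-C7 breaks, and the right-hand side has no four-membered ring. C6-C7 rises to a double bond. C5-C4 rises to a double bond. C4-C6 drops to a single bond. The group that differs stands directly on C7 on both sides: on the left-hand side on the ring atom at one end of the bond that breaks, on the right-hand side on a carbon of the new C6-C7 double bond.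

Reactants and products keep their gas-phase structures, and the solvent model is applied to these in a single-point calculation; for both members the reaction energy is taken between the reactant and the product, each at its lowest located minimum, right-hand side less left-hand side; a difference of 1.0 kcal/mol or less is too close to call; above that, the lower reaction energy is the more negative or less positive one; the level B3LYP-D3(BJ)/def2-SVP and electronic energy are common to the four reaction energies.

The reaction energies in the gas phase are -9.0 kcal/mol (the isopropyl member) and -10.1 kcal/mol (the cyclopropyl member): a difference of 1.1 kcal/mol, and the cyclopropyl member lies lower.

In a conductor-like polarizable continuum model of toluene the reaction energy of the isopropyl member is -8.3 kcal/mol and that of the cyclopropyl member -9.5 kcal/mol; the two differ by 1.2 kcal/mol, with the cyclopropyl member the lower.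

Subtracting the isopropyl member's reaction energy from the cyclopropyl member's gives the energy of a formal exchange: the cyclopropyl member's reaction forwards, the isopropyl member's backwards.

From the gas phase to the conductor-like model of toluene, +0.7 kcal/mol is the shift of the isopropyl member's reaction energy and +0.6 kcal/mol that of the cyclopropyl member's: the difference goes from -1.1 kcal/mol to -1.2 kcal/mol, a change of 0.1 kcal/mol.

Within the class (275 counted pairs from 256 reactions), a pair's difference changes by a median of 0.3 kcal/mol, against 1.0 kcal/mol for a reaction energy alone, both as sizes; in eight pairs out of ten the change is 0.5 kcal/mol or less; a lower member can be named in the gas phase in 198 pairs: in the conductor-like model of toluene the same member is lower in 188, the other in none, and the call is too close in 10; this pair is one of the pairs counted for the class.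

If a pair is a new one of this class, carry the difference in the gas phase over unchanged; eight times out of ten the difference in the conductor-like model of toluene lies within 0.5 kcal/mol of that; of the 198 ranked pairs the ranking survives in 188; one reaction energy alone shifts by 1.0 kcal/mol in the median, at least double the 0.3 kcal/mol of a difference; whether the continuum model is right in itself, these counts do not say.

In this pair the difference changes by 0.1 kcal/mol, within the rule's 0.5 kcal/mol; the cyclopropyl member stays the lower member, in the gas phase and in the conductor-like model of toluene.

How often such an estimate holds was counted on some computed cases of the class; for further cases it may hold less often.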